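`Clc1cccc([CH2:9][C:6][Cl:4])c1`

Study notes, starting at the reacting atoms as drawn: C6 carries a chlorine, Cl4, and has C9 as its other partner, while C9 is a methylene carbon carrying H9, a second hydrogen and a benzene ring with a chlorine meta to the point of attachment. The step with its labels: `Clc1cccc([CH2:9][C:6][Cl:4])c1>>Clc1cccc(/[CH:9]=[CH:6]\[Cl:4])c1`. As drawn, from left to right, this step is a 1,2-shift of hydrogen in a singlet carbene.

The reactant, `[Cl:4][C:6][CH2:9]c1cccc(Cl)c1`, is a chlorocarbene: C6 is the carbene carbon, drawn with just two bonds, one to Cl4 and one to C9. The product, `[Cl:4]/[CH:6]=[CH:9]\c1cccc(Cl)c1`, is an alkene, a styrene with a chlorine on the end carbon of its side chain. New on the product side is H9-C6, which forms. Gone is H9-C9, which breaks: H9 passes from C9 to C6. C9-C6 rises to a double bond. The drawing puts Cl4 and the ring cis across that double bond, with the former H9 on C6 and the other hydrogen on C9. Each of these two carbons now has three partners.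

Electronic energies in the gas phase are used throughout; by reaction energy is meant the difference between the reactant and the product, each at its lowest located minimum; one set of geometries, optimised at B3LYP-D3(BJ)/def2-SVP, serves both levels. For this step the calculation gives a reaction energy of -64.3 kcal/mol at B3LYP-D3(BJ)/def2-SVP and of -62.0 kcal/mol at B3LYP-D3(BJ)/def2-TZVP; that is a shift of +2.3 kcal/mol. Over 117 counted steps of this class, shifts run from +0.7 kcal/mol to +2.2 kcal/mol in eight cases of ten, with a median of +1.5 kcal/mol; this step is among those counted and lies over that span. On a further step of the class, the reaction energy at B3LYP-D3(BJ)/def2-TZVP is estimated as the one at B3LYP-D3(BJ)/def2-SVP plus 1.5 kcal/mol, with a margin of 0.8 kcal/mol, as far as that span reaches from the median; what the margin covers is the shift's spread among the counted steps, not the error of either level. This step by the rule: -64.3 kcal/mol plus 1.5 kcal/mol comes to -62.8 kcal/mol, against -62.0 kcal/mol at B3LYP-D3(BJ)/def2-TZVP, 0.8 kcal/mol away, inside the margin; since the margin is the span's longer side, a step beyond the end nearer the median can still lie inside it.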